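The reaction as drawn, `FC(F)(F)[C:4]([CH:9]=[CH2:8])=[CH2:5].N#CCOC(=O)[CH:3]=[CH2:1]>>N#CCOC(=O)[C@H:3]1[CH2:5][C:4](C(F)(F)F)=[CH:9][CH2:8][CH2:1]1`, has a trifluoromethyl group on C4, an inner carbon of the diene, and an ester group on C3, a carbon of the alkene. The first molecule is a chain of four carbons running C5, C4, C9, C8, with a double bond at each end. C5 and C8 are methylene ends, and C9, the other inner carbon, bears one hydrogen. The second molecule is an acrylate ester: C1 is its methylene end, and C3 bears one hydrogen beside the carbonyl carbon. The ester oxygen leads to a methylene group that carries a cyano group. Two bonds form, C8-C1 and C5-C3, while C4-C5, C8-C9 and C1-C3 each drop to a single bond and C9-C4 rises to a double bond. The path taken is exo and s-cis: the carbonyl oxygen of the ester group on C3 stands on the same side of its bond to C3 as the double bond C1-C3. New in the product is a ring of six carbon atoms, with C5, C8 and C1 as methylene members, C3 as a stereocentre bearing the ester group, and C4 and C9 joined by the ring's double bond, the trifluoromethyl group on C4.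

The numbers of 50 reactions of our own computing, each, as drawn, a Diels-Alder reaction, stand together on a card (a summary in numbers, counted over reactions of one class) of this reaction's class; these reactions all pair itaconic anhydride or a monosubstituted alkene with a 1-substituted or 2-substituted open-chain diene, or a 1,1-disubstituted alkene with a 2-substituted one; where a reaction has more than one path, the card counts the one that puts the dienophile's carbonyl group on its double bond exo (away from the diene's inner carbons) and places the carbon that bears it 1,3 to the diene's substituted carbon on the new ring. A barrier counts from the separated molecules; all energies are electronic, at ωB97M-V/def2-TZVP//B3LYP-D3(BJ)/def2-SVP in the gas phase. Half of the card's barriers lie under 16.7 kcal/mol, half over it; the middle eight tenths reach from 15.3 kcal/mol to 22.0 kcal/mol. Estimating each member by the median of all the others gives a mean absolute error of 2.0 kcal/mol, and 72% of the members come out within two kcal/mol. For this reaction, left out of the count, the card says 16.7 kcal/mol. The calculation on this reaction itself puts the barrier at 14.0 kcal/mol. This reaction's barrier falls under the lower end of the span of eight of ten of the card's barriers. The estimate missed by 2.7 kcal/mol, too high; that is larger than the card's mean error of 2.0 kcal/mol. The card tells the two forming bonds by their length: in each of its reactions the shorter one and the longer one; at the saddle point, for the shorter forming bond (C8-C1 here) eight of ten of the card's reactions have 2.05 Å to 2.13 Å, the card estimates 2.10 Å, and the calculation gives 2.13 Å; for the longer forming bond (C5-C3 here) eight of ten of the card's reactions have 2.39 Å to 2.50 Å, the card estimates 2.46 Å, and the calculation gives 2.43 Å.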